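The forecaster thought of a cyclic group transfer the moment it saw these structures. We put the two molecules on the board. Partner A is `C[N:1]([OH:7])[O:4]N`, which bears N1, H7, O4 and O7, and partner B is `[CH2:5]=[C:6](C)C`, which bears C5 and C6. In partner A, N1 carries a methyl group, the hydroxyl oxygen O7 with its hydrogen H7, and O4, which carries an amino group. In partner B, C6 carries two methyl groups and C5 is the methylene end. Now we draw the arrows. Two bonds form, C5-H7 and C6-O4, and two break, H7-O7 and O4-N1. N1-O7 rises to a double bond and C6-C5 drops to a single bond. At the transition state the reacting atoms form a ring of six atoms: C5, C6, O4, N1, O7 and H7.

The forecaster reasoned that the O4-N1 bond was intrinsically weak. It argued that the new nitroso double bond would be a strong driving force. It concluded that the step should be clearly exothermic and that the barrier should be moderate. For the transition state, the forecaster pictured H7 in flight between O7 and C5. It reasoned that hydrogen transfer to carbon would trail the heavy-atom changes slightly. It expected H7-O7 to be noticeably stretched but unbroken, and it expected C5-H7 to be still long. The carbon-hydrogen distance should be a bit longer than the oxygen-hydrogen distance. It judged that an exothermic step would give a central transition state.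

So how high is the climb? Energies are given in electronic energy at B3LYP-D3(BJ)/def2-SVP in the gas phase, unless something else is named, and a barrier is counted from the separated molecules. On the board goes a 42.7 kcal/mol barrier in electronic energy above the separated molecules at M06-2X/def2-TZVP//B3LYP-D3(BJ)/def2-SVP in the gas phase. Beside it we write a 39.0 kcal/mol barrier in electronic energy above the separated molecules at ωB97M-V/def2-TZVP//B3LYP-D3(BJ)/def2-SVP in the gas phase. The number that our convention refers to is a 23.8 kcal/mol barrier in electronic energy above the separated molecules at B3LYP-D3(BJ)/def2-SVP in the gas phase. The blind forecast of 27.0 kcal/mol for the barrier in electronic energy above the separated molecules at B3LYP-D3(BJ)/def2-SVP in the gas phase came out 3.2 kcal/mol too high.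

As for the price of distortion, the electronic distortion energy of partner B at B3LYP-D3(BJ)/def2-SVP in the gas phase, 15.0 kcal/mol, is smaller than that of partner A, 56.7 kcal/mol. Against that stands an electronic interaction energy of -47.8 kcal/mol between the two distorted partners at the transition state at B3LYP-D3(BJ)/def2-SVP in the gas phase.

Now we turn to the geometry around H7. For the bond that H7 leaves, we find an H7-O7 distance of 0.98 Å at the reactant end of the path, then an H7-O7 distance of 1.38 Å at the transition state. The forecast of 1.15 Å for H7-O7 came out 0.23 Å too short. For the new bond on the carbon side, we read the path backwards and find a C5-H7 distance of 1.10 Å at the product end of the path, then a C5-H7 distance of 1.27 Å at the transition state. The forecast of 1.40 Å for C5-H7 came out 0.13 Å too long. The heavy atoms come next, with an O4-N1 distance of 1.45 Å at the reactant end of the path, then an O4-N1 distance of 1.86 Å at the transition state. For C6-O4 we read backwards again: a C6-O4 distance of 1.45 Å at the product end of the path, then a C6-O4 distance of 2.29 Å at the transition state.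

Lengths alone leave us wanting a common measure for all four bonds. Charges are IAO charges and bond orders are Wiberg bond orders in the IAO basis. On the hydrogen's two bonds, H7-O7 has made 60% of its change in bond order at the transition state, and C5-H7 has made 54% of its change in bond order. On the heavy atoms, O4-N1 has made 45% of its change in bond order, and C6-O4 has made 21% of its change in bond order. By this measure hydrogen transfer leads these heavy-atom changes, so the guess that it would trail them did not hold. Along the path H7-O7 and C5-H7 change together. Charge moves between the partners as well: partner B has given up 0.24 e of charge at the transition state, and partner A has taken up 0.24 e of charge at the transition state. Over the whole reaction coordinate, the path has a single stage. The four forming and breaking bonds have made 45% of their change in bond order on average at the transition state, and beside that figure we note a synchronicity of 0.82 at the transition state. The blind forecast that the transition state would be central holds: this is a central transition state.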